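How high is the barrier for this step, and how close did a forecast from the structures alone come?

Let us take it patiently. The forecaster saw the structures and the bonds that change, and it saw no number of the calculation. The reaction as drawn is `c1(N)ccc(-c2cnc(cc2)OCC([C:3]([O-:5])=O)(C)C)cc1.[CH3:4][Cl:6]>>c1(ccc(OCC([C:3]([O:5][CH3:4])=O)(C)C)nc1)-c1ccc(cc1)N.[Cl-:6]`. What happens here is a displacement of halide from an alkyl halide by a carboxylate. The substrate carries a carboxylate group at C3, with O5 as its charged oxygen, and chloromethane brings C4 and Cl6. O5-C4 forms and C4-Cl6 breaks.

The forecaster reasoned that a carbon bearing only hydrogens would offer minimal hindrance. It expected the quaternary carbon next to C3 to cost little. The forecaster assumed that the distant pyridine ether and aminophenyl portion would leave the reaction centre unchanged. The forecaster judged that a charge spread over two oxygens would make a moderate nucleophile. It expected a barrier above that of an alkoxide and comparable to or somewhat above chloride exchange at a methyl carbon. It reasoned that free energy corrections should add only slightly. It expected an exothermic step because a neutral ester forms. The forecaster pictured a slightly early and fairly central transition state. It expected C4-Cl6 to be stretched and O5-C4 to stay beyond its final length.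

Now to the calculation. The source of both energies and geometries is a neural network potential named OrbMol v2. One convention comes with it: the zero is the partners' complex, with gas-phase free energy (298 K, 1 atm, low modes treated after Grimme), where nothing else is named.

The computation finds a barrier that comes to 16.3 kcal/mol, and the blind forecast of 19.0 kcal/mol for the barrier ended up 2.7 kcal/mol too high. A single starting conformer underlies the barrier.

Next we look at the geometry of the saddle point, which has O5-C4-Cl6 at 176° at the saddle point. To read the bonds themselves, the charges and the Wiberg bond orders were taken from GFN2-xTB. The structure carries an O5-C4 bond order of 0.36 at the saddle and a C4-Cl6 bond order of 0.51, beside a C3-O5 bond order of 1.39.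

Now the lengths. The new carbon-oxygen bond has its yardstick in an O5-C4 distance of 1.45 Å at the path's end. Against that stands an O5-C4 distance of 2.00 Å at the saddle, and the guess of 1.98 Å for O5-C4 came out 0.02 Å too short. Then C4-Cl6: the optimised structures show C4-Cl6 measuring 1.82 Å at the reactant end of the path and a C4-Cl6 distance of 2.25 Å at the saddle point. The forecast of 2.17 Å for C4-Cl6 proved 0.08 Å too short. The potential was built to copy ωB97M-V/def2-TZVPD.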